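`CO[C:11]1=[CH:6][C@@H:10]2[CH:7]=[CH:2][C@@:8]1(C)[O:4][C:9]2=O>>CO[c:11]1[c:8](C)[cH:2][cH:7][cH:10][cH:6]1.O=[C:9]=[O:4]`

`C[C@@:8]12[CH:2]=[CH:7][C@@H:10]([C:9](=O)[O:4]1)[CH:6]=[C:11]2C(F)(F)F>>C[c:8]1[cH:2][cH:7][cH:10][cH:6][c:11]1C(F)(F)F.O=[C:9]=[O:4]`

As drawn, from left to right, either reaction is a retro-Diels-Alder loss of carbon dioxide from the bicyclic adduct of a 2-pyrone and an alkyne.

What stays the same in both reactions is the skeleton. The methoxy member and the trifluoromethyl member each start from a six-membered carbon ring, running C8, C2, C7, C10, C6, C11, with double bonds drawn at C2-C7 and C6-C11. A lactone bridge spans this ring: O4 is bonded to C8, C9 is bonded to C10, and C9 carries a carbonyl oxygen as well as O4. C8 also bears a methyl group, and C10 bears a hydrogen. In each reaction two bonds break, C10-C9 and C8-O4, and no new bond joins atoms that were apart. The bridge leaves as carbon dioxide, made up of C9, O4 and the carbonyl oxygen. The six-membered ring becomes a benzene ring that keeps the methyl group on C8. The one group that is changed stands on C11: a methoxy group in the methoxy member, a trifluoromethyl group in the trifluoromethyl member. C11 itself is neither end of a breaking bond. Its neighbour C8 is one such end, and the changed group stands next to this reacting atom. On the benzene ring of each product, that group and the methyl group lie on neighbouring carbons.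

One set of geometries, from B3LYP-D3(BJ)/def2-SVP, serves both kinds of energy, and the harmonic frequencies come from there too; the two barriers have the same kind of zero: the reactant at its lowest located minimum; the level and the medium stay the same throughout: B3LYP-D3(BJ)/def2-SVP, in the gas phase; two barriers that lie 1.0 kcal/mol or less apart count as too close to call; a free energy here means 298.15 K and an ideal gas at 1 atm for every molecule.

In electronic energy the barrier is 13.7 kcal/mol for the methoxy member and 12.5 kcal/mol for the trifluoromethyl member; the trifluoromethyl member's is the lower by 1.2 kcal/mol.

The methoxy member's barrier stands at 11.6 kcal/mol and the trifluoromethyl member's at 10.4 kcal/mol in free energy; the gap is 1.2 kcal/mol, and the lower barrier is the trifluoromethyl member's.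

Between electronic energy and free energy the two barriers move by -2.1 kcal/mol (the methoxy member) and -2.1 kcal/mol (the trifluoromethyl member); the gap, the trifluoromethyl member's barrier less the methoxy member's, stays at -1.2 kcal/mol: unchanged to the tenth.

Among 329 counted pairs that 247 reactions of the class form, 1.9 kcal/mol is the median size of a barrier's move and 0.2 kcal/mol that of a gap's; eight of ten gaps move by 0.4 kcal/mol or less; 129 of the pairs have a gap that is called in electronic energy: in free energy the order is kept in 103 of these, turned round in none and too close to call in 26; this pair is among those counted.

For a further pair of this class, the estimate of the gap in free energy is the gap in electronic energy, to within 0.4 kcal/mol in eight cases of ten; the barriers themselves move at least twice as far: 1.9 kcal/mol in the median against 0.2 kcal/mol; what is counted is what the change of the kind of energy does to a pair's gap, not the error of the harmonic treatment.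

Here the gap moves by 0.0 kcal/mol, which is within the allowance of 0.4 kcal/mol; and the order stands: the lower barrier is the trifluoromethyl member's in electronic energy and in free energy.

How often such an estimate holds was counted on some computed cases of the class; for further cases it may hold less often.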